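Which bonds change in the step `[H]/[N:5]=[C:8](\C)N.N[N:4](N)[CH3:2]>>C[C@@:8](N)([NH:5][CH3:2])[N:4](N)N`, and how high is its barrier?

C8 carries a methyl group and an amino group, and it is joined by a double bond to N5, which bears one hydrogen. N4 carries two amino groups and the methyl carbon C2, which has three hydrogens and N4 as its one other neighbour. These four atoms, C2, N4, C8 and N5, are the reacting atoms of this step. Its class: steps of two public data sets, computed anew, in which bonds between the same elements form, break and change their order in the same pattern.

One molecule, `[H]/[N:5]=[C:8](\C)N`, is acetamidine, with C8 as its central carbon. The other, `[CH3:2][N:4](N)N`, is a triazane, a chain of three nitrogen atoms, with the methyl group on the central nitrogen, N4. Neither molecule carries a formal charge.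

Two bonds form and one breaks. C2-N4 breaks, and C2-N5 forms, so the methyl group passes from one nitrogen to the other. N4-C8 forms, and C8-N5 drops to a single bond. No hydrogen changes its place, and the amino group on C8 and the two amino groups on N4 stay where they are as drawn. At the saddle point the reacting atoms form a ring of four atoms: C2, N4, C8 and N5.

The product `[CH3:2][NH:5][C@@:8](C)(N)[N:4](N)N` holds two new bonds, N4-C8 and C2-N5. C8 now bears four singly bonded groups: its methyl group, its amino group, N5 and N4. N5 bears a hydrogen and the methyl group, and N4 bears its two amino groups and C8.

Geometries from B3LYP-D3(BJ)/def2-SVP; on them electronic energies in the gas phase, barriers from the separated molecules. 83.7 kcal/mol at B3LYP/def2-SVP, 75.2 kcal/mol at B3LYP-D3(BJ)/def2-SVP: this step's barrier moves by -8.5 kcal/mol between the two. The 106 steps of its class computed alike show -6.7 kcal/mol in the median for that change, eight of ten between -8.1 kcal/mol and -5.1 kcal/mol: this step lies under the lower end of that span. A next step of this class computed alike: its barrier at B3LYP/def2-SVP plus the class's median, give or take 1.6 kcal/mol, is what to expect at B3LYP-D3(BJ)/def2-SVP: it held in eight of ten or more of these steps. For this step the sum is 77.0 kcal/mol and the barrier at B3LYP-D3(BJ)/def2-SVP 75.2 kcal/mol: 1.8 kcal/mol apart, outside the allowance; without the median added the miss is 8.5 kcal/mol; this step is itself among the 106 steps counted.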